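The bonds that have to be made and broken are named by the atom labels of the reaction as drawn: `C=C[CH2:1][CH2:6][S@:7](C)=[O:4]>>C=C[CH:1]=[CH2:6].C[S:7][OH:4]`. The step drawn here, read from left to right, is a sulfoxide syn elimination. H1-O4 forms, and H1-C1 and C6-S7 break. On the left stands a single molecule, `C=C[CH2:1][CH2:6][S@:7](C)=[O:4]`, in which S7 carries a methyl group, the oxygen O4 and the methylene carbon C6, and is drawn with a defined configuration. C6 is joined to C1, and C1 carries H1 and a vinyl group. On the right stand two molecules. One is butadiene, `C=C[CH:1]=[CH2:6]`, in which C1-C6 rises to a double bond beside the vinyl group. The other is methanesulfenic acid, `C[S:7][OH:4]`, in which O4 carries the former H1 and the sulfur-oxygen link, drawn double in the reactant, is drawn single. Both levels are run on one set of geometries, from B3LYP-D3(BJ)/def2-SVP; by reaction energy is meant the difference between the separate, relaxed molecules of the two sides; all energies are electronic energies in the gas phase. For this step the calculation gives a reaction energy of 7.2 kcal/mol at B3LYP-D3(BJ)/def2-SVP and of 13.4 kcal/mol at B3LYP-D3(BJ)/def2-TZVP: a shift of +6.2 kcal/mol. Within the class, over 87 counted steps, shifts run from +2.9 kcal/mol to +6.2 kcal/mol in eight cases of ten, with a median of +5.3 kcal/mol; this step, one of those counted, lies at the upper end of that span. As to a further step of the class, the reaction energy at B3LYP-D3(BJ)/def2-TZVP is estimated as the one at B3LYP-D3(BJ)/def2-SVP plus 5.3 kcal/mol, with a margin of 2.4 kcal/mol, that span's farthest reach from its median; that margin is on the change of level alone. On this step: 7.2 kcal/mol plus 5.3 kcal/mol gives 12.5 kcal/mol; at B3LYP-D3(BJ)/def2-TZVP the calculation gives 13.4 kcal/mol; the difference, 0.9 kcal/mol, is inside the margin.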